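Which of the two new bonds has come further when this pair reaches its saddle point? We write the step on the board: `CC(C)[C:5]#[CH:1].C1CO[BH:2]O1>>CC(C)[C:5](=[CH2:1])[B:2]1OCCO1`. As drawn, from left to right, this step is a hydroboration of an alkyne by a free monomeric borane, boron and hydrogen adding to one side over four centres. Partner A is `[CH:1]#[C:5]C(C)C`, which bears C1 and C5, and partner B is `[BH:2]1OCCO1`, which bears B2 and H2.

Let us read the drawing slowly. Partner A has a carbon-carbon triple bond between C5 and C1. C5 carries a carbon with two methyl groups, and C1 is the terminal carbon with its one hydrogen. Partner B holds a ring of five atoms: one boron, two oxygens and two carbons. B2 carries H2. On the right of the arrow, B2 is bonded to C5 and the former H2 to C1, and C5-C1 is drawn double. Two bonds form, C5-B2 and C1-H2, and one breaks, B2-H2.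

The questions for the board are these. How long are the three bonds at the saddle point? How far has each one come? Which partner gives up electrons, and which one pays for the bending?

The optimised saddle point has lengths of 1.74 Å for C5-B2 and 1.66 Å for C1-H2 and 1.28 Å for B2-H2 at the transition state. Those lengths need a scale. The breaking bond begins with B2-H2 at 1.20 Å at the reactant end of the path, and the new bonds finish with C5-B2 at 1.56 Å at the product end of the path and C1-H2 at 1.09 Å.

Bond orders are Wiberg bond orders in the IAO basis and charges are IAO charges, at B3LYP-D3(BJ)/def2-SVP. C5-B2 stands at 55% of its change in bond order at the transition state, while C1-H2 stands at 20% of its change in bond order. B2-H2 stands at 34% of its change in bond order. For the pair of new bonds, at the transition state, C5-B2 is further along than C1-H2, because the bond order of C5-B2 at the transition state, 0.54, is larger than that of C1-H2, 0.19.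

Where does this point lie between the two ends? On average the three forming and breaking bonds stand at 36% of their change in bond order at the transition state, and the transition state is early. The path has a single stage.

What moves along the reaction coordinate? The calculation has a single imaginary frequency of 661i cm-1, and of the stretching of the three forming and breaking bonds in the imaginary mode, C1-H2 makes up 81%.

Which way does charge travel? Partner A has given up 0.22 e of charge at the transition state, and partner B has taken up 0.22 e of charge at the transition state.

Now the climb. For the energies, unless the sentence names something else, read every energy as electronic energy at PBE0-D3(BJ)/def2-SVP on geometries from B3LYP-D3(BJ)/def2-SVP in the gas phase and every barrier as measured from the complex of the two partners. The step comes out with a barrier of 29.2 kcal/mol above the complex of the two partners, in electronic energy at PBE0-D3(BJ)/def2-SVP//B3LYP-D3(BJ)/def2-SVP in the gas phase.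

What does the bending cost each partner? The electronic distortion energy of partner B at B3LYP-D3(BJ)/def2-SVP in the gas phase, 31.7 kcal/mol, is larger than that of partner A, 7.6 kcal/mol.

Where does the step end? The path closes with a reaction energy that comes to -49.4 kcal/mol between the minima at the two ends of the path, in electronic energy at PBE0-D3(BJ)/def2-SVP//B3LYP-D3(BJ)/def2-SVP in the gas phase. On the same geometries the more reliable ωB97M-V/def2-TZVP gives this step a barrier of 37.9 kcal/mol and a reaction energy of -42.6 kcal/mol.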